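Question: for the step `[H]/[N:9]=[C:2](/C)[C@H:5](N)[C:1](=O)O>>C/[C:2]([NH:9][C:1](=O)O)=[CH:5]\N`, how high is the barrier, how long are the two partial bonds at the saddle point, and where does the transition state sit?

The forecaster pictured the step as a shift of the carboxyl carbon from carbon to the imine nitrogen. The drawn structures show what must change. In the reactant `[H]/[N:9]=[C:2](/C)[C@H:5](N)[C:1](=O)O` C1 is bonded to C5, and N9 is doubly bonded to C2. In the product `C/[C:2]([NH:9][C:1](=O)O)=[CH:5]\N` C1 is bonded to N9. C1-N9 forms. C5-C1 breaks. C2-N9 drops to a single bond. C5-C2 rises to a double bond. No hydrogen changes its place, and the reacting atoms C5, C1, N9 and C2 form a ring of four atoms at the transition state.

The forecaster reasoned that such a small ring would be costly. It reasoned that the migrating carbon could not keep good overlap with both of its partners at once. The forecaster expected some relief from the carbonyl nature of C1, so that the nitrogen lone pair could add to it as a nucleophile would. It thought that the amino group on C5 and the oxygen atoms on C1 would help to spread charge. The forecaster concluded that the barrier should still be a demanding one. On geometry, the forecaster held that the migrating carbon should sit about equally far from its two partners, and it expected both partial bonds to be stretched to a similar extent. It guessed that the new bond to nitrogen would be a little shorter than the old bond to carbon, since the attack of nitrogen was thought to drive the step. The forecaster judged the two sides to be roughly equal in energy, so it expected a central transition state.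

Now the geometry of the saddle point. The calculation gives 1.54 Å for C1-N9 and 1.91 Å for C5-C1 at the transition state. For the bonding there, charges are IAO charges and bond orders are Wiberg bond orders in the IAO basis, at B3LYP-D3(BJ)/def2-SVP on the data set's geometries. The calculation finds C1-N9 with a bond order of 0.79 at the transition state and C5-C1 with a bond order of 0.49. On how far each has come: C1-N9 has made 69% of its change in bond order, and C5-C1 has made 47% of its change in bond order. The two bonds of the bridge appear as C5-C2 with a bond order of 1.17 and C2-N9 with a bond order of 1.52. On the mean of the two: the two forming and breaking bonds have made 58% of their change in bond order on average.

Next the energies, with their convention: what follows is electronic energy at B3LYP-D3/TZVP in the gas phase wherever nothing else is named, with each barrier counted from the reactant as the data set optimised it on its own. The energies are the RGD1 data set's own, at B3LYP-D3/TZVP; the set assigned the saddle point to this reaction with a trained classifier and reports no path followed from it at a DFT level; bond orders and charges are ours, at B3LYP-D3(BJ)/def2-SVP on the data set's geometries. The calculation gives a 53.4 kcal/mol barrier in electronic energy at B3LYP-D3/TZVP in the gas phase (above the reactant as the data set optimised it on its own). For the balance of the two sides it gives a reaction energy of -7.2 kcal/mol in electronic energy at B3LYP-D3/TZVP in the gas phase (between the molecules of the two sides, each as the data set optimised it on its own). At this level the calculation finds the step more downhill than the forecaster's guess of two roughly equal sides. For the way back it gives a reverse barrier of 60.7 kcal/mol in electronic energy at B3LYP-D3/TZVP in the gas phase (above the product as the data set optimised it on its own).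

The verdicts, item by item. On the height of the barrier: the blind forecast of 44.0 kcal/mol for the barrier in electronic energy at B3LYP-D3/TZVP in the gas phase (above the reactant as the data set optimised it on its own) came out 9.4 kcal/mol too low. On the new bond to nitrogen: the blind forecast of 1.95 Å for C1-N9 at the transition state came out 0.41 Å too long. On the old bond to carbon: the forecast of 2.02 Å for C5-C1 came out 0.11 Å too long, which counts as a hit. On the place of the saddle point: the blind forecast that the transition state would be central holds: the transition state is central.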